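Two bonds have to be made in `O=[N+]([O-])/[CH:8]=[CH:5]/[CH:2]=[CH2:4].FC(F)[CH:1]=[O:9]>>O=[N+]([O-])[C@@H:8]1[CH:5]=[CH:2][CH2:4][O:9][C@@H:1]1C(F)F`: C8-C1 and C4-O9. In the drawn product C8-C5 drops to a single bond, C2-C4 drops to a single bond and C1-O9 drops to a single bond, while C5-C2 rises to a double bond. The new ring of the product holds six atoms, C8, C5, C2, C4, O9 and C1, with the nitro group on C8 and the difluoromethyl group on C1. As drawn, from left to right, this step is a hetero-Diels-Alder reaction of a diene with a heterodienophile.

The saddle point and the minima on both sides were optimised at B3LYP-D3(BJ)/def2-SVP in the gas phase. At this saddle point the reacting atoms form a ring of six atoms, and the transition state is endo. Every other level below is a single point on those geometries. How high is the barrier at each level, what reaction energy comes with it, and how far does each barrier stand from the value at the geometry's own level?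

Energies are given in electronic energy at B3LYP-D3(BJ)/def2-SVP in the gas phase and a barrier is counted from the separated molecules, unless something else is named. The calculation finds a barrier of 14.2 kcal/mol above the separated molecules, in electronic energy at B3LYP-D3(BJ)/def2-SVP in the gas phase. For the overall step, the starting level yields a -30.5 kcal/mol reaction energy between the separate, relaxed molecules of the two sides, in electronic energy at B3LYP-D3(BJ)/def2-SVP in the gas phase.

The basis set is the first thing to change. On those geometries the next level yields a barrier of 14.3 kcal/mol above the separated molecules, in electronic energy at B3LYP-D3(BJ)/6-31G(d)//B3LYP-D3(BJ)/def2-SVP in the gas phase. The overall step comes out with a -29.4 kcal/mol reaction energy between the separate, relaxed molecules of the two sides, in electronic energy at B3LYP-D3(BJ)/6-31G(d)//B3LYP-D3(BJ)/def2-SVP in the gas phase. As for the shift, going from B3LYP-D3(BJ)/def2-SVP to B3LYP-D3(BJ)/6-31G(d)//B3LYP-D3(BJ)/def2-SVP, in electronic energy in the gas phase, moves the barrier, counted from the separated molecules, by 0.1 kcal/mol: the two values count as about the same.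

What happens on this basis set when the dispersion correction is left out? On the same geometries the calculation yields a barrier of 22.7 kcal/mol above the separated molecules, in electronic energy at B3LYP/6-31G(d)//B3LYP-D3(BJ)/def2-SVP in the gas phase. For the overall step there is a -22.3 kcal/mol reaction energy between the separate, relaxed molecules of the two sides, in electronic energy at B3LYP/6-31G(d)//B3LYP-D3(BJ)/def2-SVP in the gas phase. Here the shift is plain: going from B3LYP-D3(BJ)/def2-SVP to B3LYP/6-31G(d)//B3LYP-D3(BJ)/def2-SVP, in electronic energy in the gas phase, raises the barrier, counted from the separated molecules, by 8.5 kcal/mol.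

Another functional on the same basis set comes next. On those geometries it yields a barrier of 15.6 kcal/mol above the separated molecules, in electronic energy at M06-2X/6-31G(d)//B3LYP-D3(BJ)/def2-SVP in the gas phase. The overall step stands at a -37.9 kcal/mol reaction energy between the separate, relaxed molecules of the two sides, in electronic energy at M06-2X/6-31G(d)//B3LYP-D3(BJ)/def2-SVP in the gas phase. In terms of the shift, going from B3LYP-D3(BJ)/def2-SVP to M06-2X/6-31G(d)//B3LYP-D3(BJ)/def2-SVP, in electronic energy in the gas phase, raises the barrier, counted from the separated molecules, by 1.4 kcal/mol.

The remaining level differs from the starting one in both functional and basis set. What does it give for this saddle point? On the same geometries it yields a barrier of 23.8 kcal/mol above the separated molecules, in electronic energy at ωB97X-D/def2-TZVP//B3LYP-D3(BJ)/def2-SVP in the gas phase. The overall step comes to a -28.2 kcal/mol reaction energy between the separate, relaxed molecules of the two sides, in electronic energy at ωB97X-D/def2-TZVP//B3LYP-D3(BJ)/def2-SVP in the gas phase. The shift completes the series: going from B3LYP-D3(BJ)/def2-SVP to ωB97X-D/def2-TZVP//B3LYP-D3(BJ)/def2-SVP, in electronic energy in the gas phase, raises the barrier, counted from the separated molecules, by 9.6 kcal/mol.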